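`Cl/[CH:7]=[CH:5]/[CH:3]=[CH2:9].N#C[C:8]#[CH:4]`

The ring in which the bonds change holds six atoms at the saddle point, C9, C3, C5, C7, C4 and C8, and the step that builds it is drawn as `Cl/[CH:7]=[CH:5]/[CH:3]=[CH2:9].N#C[C:8]#[CH:4]>>N#C[C:8]1=[CH:4][C@H:7](Cl)[CH:5]=[CH:3][CH2:9]1`. The step drawn here, read from left to right, is a Diels-Alder reaction with an alkyne as the dienophile.

The diene `[CH2:9]=[CH:3]/[CH:5]=[CH:7]/Cl` carries chlorine on C7 and ends in a methylene group at C9. The alkyne `[CH:4]#[C:8]C#N` carries the cyano group on C8 and a hydrogen on C4. Reading across the arrow, two new bonds form, C9-C8 and C7-C4. C9-C3 and C5-C7 each drop to a single bond, and C3-C5 rises to a double bond. C8-C4, a triple bond on the left, is drawn double in the product `N#C[C:8]1=[CH:4][C@H:7](Cl)[CH:5]=[CH:3][CH2:9]1`, where C7 keeps the chlorine and C8 keeps the cyano group.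

The saddle point and the minima on both sides were optimised at B3LYP-D3(BJ)/def2-SVP, and every other level discussed here is a single point on those geometries. Two questions remain open. How high is the barrier at each level, and how far apart do the values lie?

In what follows, unless something else is named, barriers are counted from the separated molecules and given in electronic energy, in the gas phase, at B3LYP-D3(BJ)/def2-SVP. For the geometry's own level, the calculation arrives at a barrier of 13.9 kcal/mol in electronic energy above the separated molecules at B3LYP-D3(BJ)/def2-SVP in the gas phase. The next single point yields a barrier of 12.1 kcal/mol in electronic energy above the separated molecules at PBE0-D3(BJ)/def2-SVP//B3LYP-D3(BJ)/def2-SVP in the gas phase. With the basis set changed, the value stands at a barrier of 13.8 kcal/mol in electronic energy above the separated molecules at PBE0-D3(BJ)/def2-TZVP//B3LYP-D3(BJ)/def2-SVP in the gas phase. A different functional enters with a barrier of 18.3 kcal/mol in electronic energy above the separated molecules at ωB97X-D/def2-SVP//B3LYP-D3(BJ)/def2-SVP in the gas phase. The last single point comes to a barrier of 19.4 kcal/mol in electronic energy above the separated molecules at ωB97M-V/def2-TZVP//B3LYP-D3(BJ)/def2-SVP in the gas phase.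

Now the reaction energies, taken in the same order. The geometry's own level assigns the step a reaction energy of -67.3 kcal/mol in electronic energy between the separate, relaxed molecules of the two sides at B3LYP-D3(BJ)/def2-SVP in the gas phase. The next entry is a reaction energy of -77.0 kcal/mol in electronic energy between the separate, relaxed molecules of the two sides at PBE0-D3(BJ)/def2-SVP//B3LYP-D3(BJ)/def2-SVP in the gas phase. After it stands a reaction energy of -71.8 kcal/mol in electronic energy between the separate, relaxed molecules of the two sides at PBE0-D3(BJ)/def2-TZVP//B3LYP-D3(BJ)/def2-SVP in the gas phase. The fourth value is a reaction energy of -73.2 kcal/mol in electronic energy between the separate, relaxed molecules of the two sides at ωB97X-D/def2-SVP//B3LYP-D3(BJ)/def2-SVP in the gas phase. The series closes with a reaction energy of -67.2 kcal/mol in electronic energy between the separate, relaxed molecules of the two sides at ωB97M-V/def2-TZVP//B3LYP-D3(BJ)/def2-SVP in the gas phase.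

There remain the shifts of the barrier, each set against the geometry's own level. For the first single point, going from B3LYP-D3(BJ)/def2-SVP to PBE0-D3(BJ)/def2-SVP//B3LYP-D3(BJ)/def2-SVP, in electronic energy in the gas phase, lowers the barrier, counted from the separated molecules, by 1.8 kcal/mol. For the second, going from B3LYP-D3(BJ)/def2-SVP to PBE0-D3(BJ)/def2-TZVP//B3LYP-D3(BJ)/def2-SVP, in electronic energy in the gas phase, moves the barrier, counted from the separated molecules, by 0.1 kcal/mol: the two values count as about the same. For the third, going from B3LYP-D3(BJ)/def2-SVP to ωB97X-D/def2-SVP//B3LYP-D3(BJ)/def2-SVP, in electronic energy in the gas phase, raises the barrier, counted from the separated molecules, by 4.4 kcal/mol. And for the fourth, going from B3LYP-D3(BJ)/def2-SVP to ωB97M-V/def2-TZVP//B3LYP-D3(BJ)/def2-SVP, in electronic energy in the gas phase, raises the barrier, counted from the separated molecules, by 5.5 kcal/mol.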